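How high is the barrier in this molecule? Turn to the drawing: `O=c1cc(oc2cc(ccc21)N/N=[C:6](/[C:5](C)=O)[N:3]1[CH2:7][CH2:2][N:1]([CH2:8][CH2:4]1)c1ncccn1)C`. The moving part is the ring C4-C8-N1-C2-C7-N3, closed by the bond from N3 back to C4. N1 carries a pyrimidine ring, and N3 carries C6, the hydrazone carbon, which also holds the acetyl carbon C5. Which motion do you watch? The step is a piperazine ring passing out of its chair. You can follow it through the ring carbons C4, C8, C2 and C7. The source of both geometries and energies is a neural network potential, OrbMol v2.

The forecaster, who saw only the drawing and the motion, began with the nitrogens and judged that neither was a simple pyramidal amine: N1 gave its lone pair to the electron-poor pyrimidine and lay nearly flat, while N3 shared its lone pair with the carbon-nitrogen double bond at C6 but was probably twisted out of full overlap by crowding between the acetyl group and the hydrazone arm, which left it somewhat pyramidal. Flattened nitrogens, the forecaster reasoned, carried no axial hydrogens and had softer torsions than carbon-carbon bonds, so the eclipsing cost of leaving the chair ought to fall below that of the all-carbon ring. What remained was mainly eclipsing across C4-C8 and C2-C7 as those torsions passed through small angles. The substituents lay far apart across the ring and could sit pseudo-equatorially in a twist form, and bow-to-bow contact looked weak. The pyrimidine was taken to keep its conjugation throughout, while the arm on N3 might gain or lose a little. The barrier was therefore put a little below the classic ring value, with a twist-boat product clearly uphill and a modest reverse barrier.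

Now for the calculation. What did it find? From the chair the ring goes over to a boat-like form. The potential was fitted to ωB97M-V/def2-TZVPD. Now follow the ring along its path. The measure is gas-phase electronic energy, from the starting minimum. The path passes over a saddle point 7.8 kcal/mol above the start. The barrier belongs to one starting conformer. And where does it end? The end lies 3.4 kcal/mol above the start. The boat-like form sits behind a return barrier of 4.4 kcal/mol.

What does N3 do along the way? In the chair the sum of the three bond angles at N3 is about 360°, at the top of the barrier 359°, in the boat-like form about 360°. So in this calculation N3 comes out essentially flat, not somewhat pyramidal as the forecaster had guessed. At the top of the barrier the tilt about C6-N3, counted from flat, comes to about 35°.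

Did the forecast hold? The guess of 9.5 kcal/mol for the barrier was 1.7 kcal/mol too high. The guess for the end minus the start, 5.0 kcal/mol, came out 1.6 kcal/mol too high. Keep the scope of the path in view. This is the first leg of a ring inversion; the way on to the other chair was not computed.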